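Look at the groups around the reacting atoms in what is drawn: `C=C/[CH:2]=[N+:8](/C)[O-:9].FC(F)C[C:6]#[CH:3]>>C=C[C@@H:2]1[N:8](C)[O:9][C:6](CC(F)F)=[CH:3]1`. On the left, C2 carries a vinyl group and a hydrogen, and it is double-bonded to N8. N8 bears a methyl group and a formal positive charge, and O9, bonded to N8, has the formal negative charge. In the alkyne, C3 is the terminal carbon with its hydrogen, while C6 carries a methylene group whose neighbouring carbon holds two fluorines.

What has to happen to get from left to right? Compare the two sides. C2-C3 forms, and O9-C6 forms: two new bonds between the molecules. C2-N8 drops to a single bond, and C3-C6 is triple on the left and double on the right. As drawn, from left to right, this step is a 1,3-dipolar cycloaddition of a nitrone to an alkyne. At the saddle point the reacting atoms form a ring of five atoms.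

Where was that saddle point found? The calculation located it at B3LYP-D3(BJ)/def2-SVP, and the minima on both sides were optimised at that same level. Every other level you meet in this case is a single point on those geometries.

That leaves you two questions. What does a change of level do to the barrier on those geometries? And what height does each level give? What follows is electronic energy at B3LYP-D3(BJ)/def2-SVP in the gas phase, with each barrier counted from the separated molecules, wherever nothing else is named.

Start with the shifts, one level at a time. From B3LYP-D3(BJ)/def2-SVP to PBE0-D3(BJ)/def2-TZVP//B3LYP-D3(BJ)/def2-SVP the barrier, counted from the separated molecules, rises by 3.9 kcal/mol; both barriers are in electronic energy in the gas phase. Now the second of the single-point levels. From B3LYP-D3(BJ)/def2-SVP to ωB97X-D/def2-TZVP//B3LYP-D3(BJ)/def2-SVP the barrier, counted from the separated molecules, rises by 7.9 kcal/mol; both barriers are in electronic energy in the gas phase.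

And the heights themselves? On the geometries optimised at B3LYP-D3(BJ)/def2-SVP, the saddle point's and those of the minima on both sides, the barrier in electronic energy above the separated molecules in the gas phase comes to 7.3 kcal/mol at B3LYP-D3(BJ)/def2-SVP, 11.2 kcal/mol at PBE0-D3(BJ)/def2-TZVP and 15.2 kcal/mol at ωB97X-D/def2-TZVP.

Now turn to the other end of the path. What energy separates the two sides of the step? The step as a whole comes with a -44.6 kcal/mol reaction energy in electronic energy between the separate, relaxed molecules of the two sides at B3LYP-D3(BJ)/def2-SVP in the gas phase. Next stands a -46.5 kcal/mol reaction energy in electronic energy between the separate, relaxed molecules of the two sides at PBE0-D3(BJ)/def2-TZVP//B3LYP-D3(BJ)/def2-SVP in the gas phase. The series closes with a -44.5 kcal/mol reaction energy in electronic energy between the separate, relaxed molecules of the two sides at ωB97X-D/def2-TZVP//B3LYP-D3(BJ)/def2-SVP in the gas phase.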